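In `COC(=O)[c:2]1nc[cH:6][n:1][n:3]1.c1cncc([C:9]#[CH:4])c1>>COC(=O)[c:2]1nc[cH:6][c:9](-c2cccnc2)[cH:4]1.[N:1]#[N:3]`, a methyl ester group sits on C2 and a pyridine ring on C9, while C6 and C4 each bear one hydrogen atom. The step drawn here, read from left to right, is a Diels-Alder reaction of a triazine or pyridazine with an alkyne in which dinitrogen leaves in the same kinetic step. From the saddle point the path followed at this level leads down to the aromatic ring and dinitrogen and passes the bicyclic adduct's geometry without stopping at a minimum. The left side holds two molecules. `COC(=O)[c:2]1nc[cH:6][n:1][n:3]1` is a six-membered ring with three nitrogen atoms, among them the adjacent pair N1 and N3; N3 is bonded to C2 and N1 to C6. C2 and C6 are separated by two ring atoms along either path round that ring. `[CH:4]#[C:9]c1cccnc1` is a terminal alkyne whose triple bond is C4-C9. The right side also holds two molecules. `COC(=O)[c:2]1[cH:4][c:9](-c2cccnc2)[cH:6]cn1` is a pyridine with the ester group on one ring carbon and the second pyridine ring on another, and `[N:1]#[N:3]` is dinitrogen, made of N1 and N3 joined by a triple bond. C2-C4 and C6-C9 are new bonds on the product side, and C2-N3 and N1-C6 are lost. The new bonds pair the ester-bearing C2 with the hydrogen-bearing C4, and the hydrogen-bearing C6 with the pyridine-bearing C9. C4 and C9 are adjacent members of the new six-membered ring, and the nitrogen atom of that ring stands opposite C9. The two reaction energies told here are taken between the separate, relaxed molecules of the two sides, as the product side's energy less the reactant side's; in this class two molecules become two others; energies, geometries and harmonic frequencies alike come from B3LYP-D3(BJ)/def2-SVP, gas phase. This step's reaction energy: -104.0 kcal/mol in electronic energy, -102.8 kcal/mol with zero-point energy; the correction is +1.2 kcal/mol. The correction is a change in zero-point energy, the energy that every vibration keeps even at absolute zero: the product side's less the reactant side's. Leaving the class aside and counting all 2,071 computed steps in which two molecules become two others, none larger than 23 non-hydrogen atoms, around a median of +1.2 kcal/mol, four in five of the corrections lie from -0.2 kcal/mol to +1.8 kcal/mol; for a step whose class is not counted, that gives: electronic reaction energy plus 1.2 kcal/mol, margin 1.4 kcal/mol. A step run backwards has the opposite correction, though, so that estimate holds only for steps like those counted. Among 156 counted steps of this class the median correction is +1.0 kcal/mol; +0.6 kcal/mol to +1.4 kcal/mol holds four in five; this step lies inside that range. With the class known, add 1.0 kcal/mol to a further step's electronic reaction energy to get the one with zero-point energy, with a margin of 0.4 kcal/mol (how far that range reaches from its median); the two margins come from how far the corrections scatter; the error of the level itself is in neither. On this step the rule by the count of molecules gives -102.8 kcal/mol, which is the computed value to the tenth. By the class's median, -104.0 kcal/mol plus 1.0 kcal/mol, the estimate for this step is -103.0 kcal/mol: a gap of 0.2 kcal/mol to the computed -102.8 kcal/mol, inside the class's margin of 0.4 kcal/mol; on this step the rule by the count of molecules is the closer of the two.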